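Which bonds have to be made and broken between the labelled atoms of `CC(=O)[N-:7][N+:2](C)=[CH2:9].CO/[CH:3]=[CH:6]/C>>CO[C@@H:3]1[CH2:9][N:2](C)[N:7](C(C)=O)[C@H:6]1C`?

As drawn, from left to right, this step is a 1,3-dipolar cycloaddition of an azomethine imine to an alkene.

C9-C3 and N7-C6 are the two new bonds. C9-N2 drops to a single bond, and C3-C6 drops to a single bond. The drawing shows no bond that breaks.

Which molecule brings N7, N2 and C9? N7 carries the formal negative charge and an acetyl group. It is bonded to N2, which carries the formal positive charge and a methyl group. N2 is double-bonded to C9, a methylene carbon.

Which molecule brings C3 and C6? It is an alkene. C3 bears a methoxy group and one hydrogen, C6 bears a methyl group and one hydrogen, and the methoxy and methyl groups are drawn trans across C3-C6.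

What does the product look like? C3, C9, N2, N7 and C6 make a five-membered ring with two neighbouring nitrogens. Both nitrogens are formally neutral, and C3 and C6 are stereocentres.

Every barrier here is an electronic energy at B3LYP-D3(BJ)/def2-SVP; as its zero a barrier has the separated molecules; every structure stays as optimised in the gas phase; a solvent model changes the energy alone.

This step's barrier is 9.7 kcal/mol in the gas phase and 11.4 kcal/mol in a conductor-like polarizable continuum model of acetonitrile, a shift of +1.7 kcal/mol with the change of medium.

Looking at all 221 counted steps of this class, the median shift of the barrier is +3.0 kcal/mol; eight of ten lie between +1.4 kcal/mol and +5.1 kcal/mol; this step belongs to those counted and lies within that span.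

For a further step that belongs to this class, add 3.0 kcal/mol to its barrier in the gas phase to estimate the one in the conductor-like model of acetonitrile, plus or minus 2.1 kcal/mol (so far does the span reach from its median); such a margin leaves the continuum model's own error aside; the margin of this class is larger than half of its median shift (2.1 kcal/mol against 3.0 kcal/mol): in eight of ten counted steps the barrier shifts the same way, by +1.4 kcal/mol at one end and +5.1 kcal/mol at the other.

Taking this step as the case, 9.7 kcal/mol plus 3.0 kcal/mol is 12.7 kcal/mol; in the conductor-like model of acetonitrile the calculation finds 11.4 kcal/mol, a distance of 1.3 kcal/mol, inside the margin; the barrier in the gas phase, left as it is, lies 1.7 kcal/mol from the value computed in the conductor-like model of acetonitrile.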